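A: In `CN(C)C(=O)[C:3]1=[CH:6][C:7](=O)[CH2:8]1>>CN(C)C(=O)[C:3]([CH:6]=[C:7]=O)=[CH2:8]` the bond that has to break is C7-C8, and none has to form.

B: The four-membered ring is C3, C6, C7 and C8. What becomes of the bonds that stay?

A: C6-C3 drops to a single bond. C7-C6 rises to a double bond, and C3-C8 rises to a double bond. C8 ends as a methylene end on C3, C7 keeps its oxygen, and the dimethylamide group stays on C3.

B: So the ring is gone and an open chain remains. What do we call the step?

A: The step drawn here, read from left to right, is an electrocyclic ring opening of a cyclobutenone to a vinylketene.

B: Then two things are open. How high is the saddle point for breaking C7-C8, and how far does that number differ from one level to another? Where were the structures optimised?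

A: The saddle point and the minima on both sides were optimised at B3LYP-D3(BJ)/def2-SVP. Each other level is a single point on those geometries.

B: Start with the geometry's own level, then. What energy convention do we use?

A: What follows is electronic energy at B3LYP-D3(BJ)/def2-SVP in the gas phase wherever nothing else is named, with each barrier counted from the reactant at its lowest located minimum. For the ring opening, the calculation finds a barrier above the reactant at its lowest located minimum, in electronic energy at B3LYP-D3(BJ)/def2-SVP in the gas phase that comes to 25.5 kcal/mol.

B: And how do the two ends of the step compare?

A: The step carries a reaction energy of -4.1 kcal/mol between the reactant and the product, each at its lowest located minimum, in electronic energy at B3LYP-D3(BJ)/def2-SVP in the gas phase.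

B: Now change the level. What comes out at M06-2X/6-31G(d)?

A: On those geometries the calculation yields a barrier above the reactant at its lowest located minimum, in electronic energy at M06-2X/6-31G(d)//B3LYP-D3(BJ)/def2-SVP in the gas phase that comes to 29.2 kcal/mol. For the two ends, it yields a reaction energy of -1.7 kcal/mol between the reactant and the product, each at its lowest located minimum, in electronic energy at M06-2X/6-31G(d)//B3LYP-D3(BJ)/def2-SVP in the gas phase.

B: What is the shift against the geometry's own level?

A: In electronic energy in the gas phase, the change from B3LYP-D3(BJ)/def2-SVP to M06-2X/6-31G(d)//B3LYP-D3(BJ)/def2-SVP raises the barrier, counted from the reactant at its lowest located minimum, by 3.7 kcal/mol.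

B: Keep the name of the functional and take the other basis set. What does M06-2X/def2-TZVP give?

A: On the same geometries there is a barrier above the reactant at its lowest located minimum, in electronic energy at M06-2X/def2-TZVP//B3LYP-D3(BJ)/def2-SVP in the gas phase that comes to 27.5 kcal/mol. The ring opening here carries a reaction energy of -5.0 kcal/mol between the reactant and the product, each at its lowest located minimum, in electronic energy at M06-2X/def2-TZVP//B3LYP-D3(BJ)/def2-SVP in the gas phase.

B: And its shift against the geometry's own level?

A: In electronic energy in the gas phase, the change from B3LYP-D3(BJ)/def2-SVP to M06-2X/def2-TZVP//B3LYP-D3(BJ)/def2-SVP raises the barrier, counted from the reactant at its lowest located minimum, by 2.0 kcal/mol.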